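Student: How much does the barrier of this step depend on the level of theory?

Tutor: Let us begin with what the drawing tells us, before any energy comes in. On the left of `CC1([S@H+:9][Si-:8](C)C)CC1>>CC1([S:9][SiH:8](C)C)CC1`, S9 carries H9 and a carbon atom, and it is also bonded to Si8, which carries two methyl groups. That carbon atom sits in a three-membered ring and also bears a methyl group. S9 is drawn with a formal positive charge and Si8 with a formal negative charge. On the right, the former H9 stands on Si8, and S9 and Si8 are both drawn neutral. H9 has to pass between two atoms that are directly bonded to each other. So the Si8-H9 bond forms and the S9-H9 bond breaks.

The step drawn here, read from left to right, is a shift of a hydrogen from sulfur to silicon in the Lewis adduct of a silylene with a single thiol molecule, the second half of the insertion into the S-H bond, computed in the gas phase.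

The saddle point and the minima on both sides were optimised at B3LYP-D3(BJ)/def2-SVP, and each other level in this answer is a single point on those geometries. Two questions are open now. What does going from the geometry's own level to each other level do to the barrier? And how high is this saddle point at each of the three levels? We take the shifts in turn, and the heights after them.

The level is B3LYP-D3(BJ)/def2-SVP in the gas phase, the energies are given in electronic energy and a barrier is counted from the reactant at its lowest located minimum, unless something else is named.

Take B3LYP/6-31G(d) to begin with. From B3LYP-D3(BJ)/def2-SVP to B3LYP/6-31G(d)//B3LYP-D3(BJ)/def2-SVP the barrier, counted from the reactant at its lowest located minimum, moves by 0.9 kcal/mol: the two values count as about the same; both barriers are in electronic energy in the gas phase.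

Next comes ωB97M-V/def2-TZVP. From B3LYP-D3(BJ)/def2-SVP to ωB97M-V/def2-TZVP//B3LYP-D3(BJ)/def2-SVP the barrier, counted from the reactant at its lowest located minimum, rises by 4.5 kcal/mol; both barriers are in electronic energy in the gas phase.

Now for the heights themselves, level after level on the same structures (the saddle point and the minima on both sides, from B3LYP-D3(BJ)/def2-SVP), the barrier in electronic energy above the reactant at its lowest located minimum in the gas phase reads 10.2 kcal/mol at B3LYP-D3(BJ)/def2-SVP, 11.1 kcal/mol at B3LYP/6-31G(d) and 14.7 kcal/mol at ωB97M-V/def2-TZVP.

There remains the question of the two ends of the step, the reactant and the product. At the geometry's own level, the calculation arrives at a -52.8 kcal/mol reaction energy at B3LYP-D3(BJ)/def2-SVP in the gas phase, in electronic energy, between the reactant and the product, each at its lowest located minimum. The first single point carries a -55.7 kcal/mol reaction energy at B3LYP/6-31G(d)//B3LYP-D3(BJ)/def2-SVP in the gas phase, in electronic energy, between the reactant and the product, each at its lowest located minimum. The other single point stands at a -54.9 kcal/mol reaction energy at ωB97M-V/def2-TZVP//B3LYP-D3(BJ)/def2-SVP in the gas phase, in electronic energy, between the reactant and the product, each at its lowest located minimum.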